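Two bonds to make in `C1C[N+:1]([O-:8])=[CH:6]C1.C/[N:3]=[CH:9]/CC(F)(F)F>>C[N:3]1[C@@H:6]2CCC[N:1]2[O:8][C@@H:9]1CC(F)(F)F`: C6-N3 and O8-C9. C6-N3 is a new bond between the carbon of one double bond and the nitrogen of the other. O8-C9 is a new bond between the oxygen and the imine carbon. Nothing is drawn as breaking outright, but two double bonds go: C6-N1 drops to a single bond, and N3-C9 drops to a single bond.

Now the partners, one at a time. `[O-:8][N+:1]1=[CH:6]CCC1` is a five-membered ring of one nitrogen, N1, and four carbons. N1 carries a formal plus charge, O8 sits on N1 with a formal minus charge, and C6 is the ring carbon double-bonded to N1. `C/[N:3]=[CH:9]/CC(F)(F)F` is an open-chain imine: N3 carries a methyl group, and C9 carries one hydrogen and a methylene bearing the trifluoromethyl group. Around the new ring in `C[N:3]1[C@@H:6]2CCC[N:1]2[O:8][C@@H:9]1CC(F)(F)F` run N1, O8, C9, N3 and C6: five atoms. C6-N1 is shared with the old five-membered ring. The transition state on this path is exo.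

The step drawn here, read from left to right, is a 1,3-dipolar cycloaddition of a nitrone to an imine.

Conventions for these notes: unless something else is named, an energy here is an electronic energy at B3LYP-D3(BJ)/def2-SVP in the gas phase and a barrier is counted from the complex of the two partners. Also, by bond order is meant the Wiberg bond order in the IAO basis.

Look at the pairs C6, N3 and O8, C9: once 25% of the stretch of the path in which the bonds change lies behind, the electronic energy at B3LYP-D3(BJ)/def2-SVP in the gas phase has come to 10.9 kcal/mol above the complex of the two partners; C6-N3 measures 2.46 Å (bond order 0.08), O8-C9 measures 2.34 Å (0.12).

Where does the transition state lie? The transition state is reached at 61% of the stretch of the path in which the bonds change.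

How high does that saddle point stand? The calculation gives a 19.7 kcal/mol barrier above the complex of the two partners, in electronic energy at B3LYP-D3(BJ)/def2-SVP in the gas phase. Right beside it stands a 20.2 kcal/mol barrier above the complex of the two partners, in electronic energy at ωB97M-V/def2-TZVP//B3LYP-D3(BJ)/def2-SVP in the gas phase.

At the transition state, which of O8-C9 and C6-N3 has come further? At the transition state, O8-C9 and C6-N3 are about equally far along.

And how far have the two forming bonds come there in bond order? The two forming bonds have made 46% of their change in bond order at the transition state, on average: by that measure (under 40% early, over 60% late) it is central; where it lies on the way, in per cent of the stretch, is another measure.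

Now C6-N3 and O8-C9 again: once 74% of the stretch of the path in which the bonds change lies behind, the electronic energy at B3LYP-D3(BJ)/def2-SVP in the gas phase has come to 16.4 kcal/mol above the complex of the two partners; C6-N3 measures 1.85 Å (bond order 0.63), O8-C9 measures 1.81 Å (0.61).

At 74% of that stretch the path is not yet at its end: the energy there lies 28.4 kcal/mol above the minimum at the product end of the path. The step as drawn comes with a -12.0 kcal/mol reaction energy between the minima at the two ends of the path, in electronic energy at B3LYP-D3(BJ)/def2-SVP in the gas phase.

Do O8-C9 and C6-N3 change together or one after the other? Along the path O8-C9 and C6-N3 change together. Along the path the bonds change in one stage.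

And where on the stretch does each new bond reach the middle of its change? O8-C9 has made half of its change by 63% of the stretch of the path in which the bonds change, and C6-N3 has made half of its change by 65% of that stretch.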